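Look at the step with its reacting atoms labelled: `o1[cH:7][cH:8][cH:9][cH:6]1.CC[C:2](C)=[S:5]>>CC[C@@:2]1(C)[C@H:7]2O[C@H:6]([CH:9]=[CH:8]2)[S:5]1`. Which bonds have to be made? Two: C7-C2 forms and C6-S5 forms. C7 and C6 are the two ring carbons bonded to the ring oxygen of `[cH:9]1[cH:8][cH:7]o[cH:6]1`, while C2 and S5 are the carbon and the sulfur of the double bond in `CC[C:2](C)=[S:5]`, and C2 also carries a methyl and an ethyl group. What else has to change in the drawing? C2-S5 drops to a single bond. Inside the old ring, C7-C8 drops to a single bond, C9-C6 drops to a single bond, and C8-C9 rises to a double bond. The ring oxygen stays bonded to C7 and C6, and it ends up as a bridge between them.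

The step drawn here, read from left to right, is a hetero-Diels-Alder reaction of a diene with a thiocarbonyl compound.

At the saddle point the reacting atoms form a ring of six atoms, and the arrangement is exo. That saddle point and the minima on both sides were optimised at B3LYP-D3(BJ)/def2-SVP in the gas phase, and each other level here is a single point on those optimised structures. Two questions are open. How high is the barrier, and how far does that number differ from level to level?

One convention comes ahead of any energy: unless something else is named, an energy here is an electronic energy at B3LYP-D3(BJ)/def2-SVP in the gas phase and a barrier is counted from the separated molecules. At the level of the optimisation, the calculation gives a barrier of 9.2 kcal/mol at B3LYP-D3(BJ)/def2-SVP in the gas phase, in electronic energy, above the separated molecules. Beside it stands a reaction energy of -8.1 kcal/mol at B3LYP-D3(BJ)/def2-SVP in the gas phase, in electronic energy, between the separate, relaxed molecules of the two sides.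

What do you get from B3LYP/6-31G(d)? On those geometries it yields a barrier of 18.3 kcal/mol at B3LYP/6-31G(d)//B3LYP-D3(BJ)/def2-SVP in the gas phase, in electronic energy, above the separated molecules. The two sides of the reaction then stand at a reaction energy of 0.8 kcal/mol at B3LYP/6-31G(d)//B3LYP-D3(BJ)/def2-SVP in the gas phase, in electronic energy, between the separate, relaxed molecules of the two sides. Set against B3LYP-D3(BJ)/def2-SVP, B3LYP/6-31G(d)//B3LYP-D3(BJ)/def2-SVP raises the barrier, counted from the separated molecules, by 9.1 kcal/mol; both barriers are in electronic energy in the gas phase.

Now take another basis set, with B3LYP-D3(BJ)/def2-TZVP. Here you find a barrier of 13.3 kcal/mol at B3LYP-D3(BJ)/def2-TZVP//B3LYP-D3(BJ)/def2-SVP in the gas phase, in electronic energy, above the separated molecules. For the two sides, you find a reaction energy of -3.9 kcal/mol at B3LYP-D3(BJ)/def2-TZVP//B3LYP-D3(BJ)/def2-SVP in the gas phase, in electronic energy, between the separate, relaxed molecules of the two sides. Set against B3LYP-D3(BJ)/def2-SVP, B3LYP-D3(BJ)/def2-TZVP//B3LYP-D3(BJ)/def2-SVP raises the barrier, counted from the separated molecules, by 4.1 kcal/mol; both barriers are in electronic energy in the gas phase.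

What about another functional on that basis set, PBE0-D3(BJ)/def2-TZVP? On the same geometries you have a barrier of 9.2 kcal/mol at PBE0-D3(BJ)/def2-TZVP//B3LYP-D3(BJ)/def2-SVP in the gas phase, in electronic energy, above the separated molecules. Next to that stands a reaction energy of -13.2 kcal/mol at PBE0-D3(BJ)/def2-TZVP//B3LYP-D3(BJ)/def2-SVP in the gas phase, in electronic energy, between the separate, relaxed molecules of the two sides. Set against B3LYP-D3(BJ)/def2-SVP, PBE0-D3(BJ)/def2-TZVP//B3LYP-D3(BJ)/def2-SVP moves the barrier, counted from the separated molecules, by 0.0 kcal/mol: the two values count as about the same; both barriers are in electronic energy in the gas phase.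

One name remains, ωB97X-D/6-311+G(d,p), which brings both its own functional and its own basis set. On the same geometries it yields a barrier of 14.5 kcal/mol at ωB97X-D/6-311+G(d,p)//B3LYP-D3(BJ)/def2-SVP in the gas phase, in electronic energy, above the separated molecules. Alongside comes a reaction energy of -9.3 kcal/mol at ωB97X-D/6-311+G(d,p)//B3LYP-D3(BJ)/def2-SVP in the gas phase, in electronic energy, between the separate, relaxed molecules of the two sides. Set against B3LYP-D3(BJ)/def2-SVP, ωB97X-D/6-311+G(d,p)//B3LYP-D3(BJ)/def2-SVP raises the barrier, counted from the separated molecules, by 5.3 kcal/mol; both barriers are in electronic energy in the gas phase.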